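Start with what the forecaster could see: the structures, the bonds that change, the level, the medium and the question asked. It could see no number of the calculation. You sit in the same seat now. Here is the step as drawn: `CO[C:6](=O)[C@@:3]1(C)[CH:7]=[CH:9][C:1](c2cc(F)cc(F)c2)=[CH:2]1>>CO[C:6](=O)[C@H:2]1[C:3](C)=[CH:7][CH:9]=[C:1]1c1cc(F)cc(F)c1`.

What can you read off it? The left side holds a five-membered ring. Its atoms run C3, C7, C9, C1, C2. C3 carries a methyl group and the ester group, whose carbonyl carbon is C6. C7 and C9 are doubly bonded, C1 and C2 are doubly bonded, and C1 carries the difluorophenyl group. On the right side the ester group stands on C2, which keeps its hydrogen, and the methyl group stays on C3. So C6-C3 breaks and C6-C2 forms. C3-C7 rises to a double bond, as does C1-C9, while C2-C1 drops to a single bond and so does C9-C7.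

As drawn, from left to right, this step is a [1,5]-sigmatropic shift of an acyl group around a cyclopentadiene ring.

What would the forecaster do with this? It reasoned that a carbonyl carbon as the travelling group would make the step relatively easy. It pictured the empty antibonding orbital of the carbonyl reaching toward the ring, and a bridged transition state with C6 above the ring edge. It judged this route cheaper than moving a saturated alkyl group and somewhat dearer than moving a hydrogen. The forecaster inferred its barrier from that comparison. It also thought that the methyl-bearing carbon C3 would weaken C6-C3 and ease its departure.

And the two ends of the step? The forecaster reasoned that the product should be the more stable side, because its methyl and difluorophenyl groups would both stand on doubly bonded carbons of the conjugated system. It argued that a step releasing energy should have its transition state shifted toward the reactant. The forecaster concluded that the transition state would be early. C6-C3 should then be only moderately stretched, and C6-C2 should still be long.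

Now to the calculation, and to energy. Barriers are counted from the reactant at its lowest located minimum; unless something else is named they are given in electronic energy, in the gas phase, at ωB97M-V/def2-TZVP//B3LYP-D3(BJ)/def2-SVP. What shape does the path take? The path has a single stage. Comparing the two sides of the reaction, the calculation arrives at a reaction energy in electronic energy between the separate, relaxed molecules of the two sides at ωB97M-V/def2-TZVP//B3LYP-D3(BJ)/def2-SVP in the gas phase that comes to -4.4 kcal/mol. And how high is the climb? The barrier in electronic energy above the reactant at its lowest located minimum in the gas phase, always with the saddle point and the minima on both sides as optimised at B3LYP-D3(BJ)/def2-SVP, comes to 26.5 kcal/mol at B3LYP-D3(BJ)/def2-SVP, 27.3 kcal/mol at M06-2X/6-31G(d), 25.5 kcal/mol at PBE0-D3(BJ)/def2-TZVP, 28.9 kcal/mol at ωB97X-D/def2-TZVP and 29.4 kcal/mol at ωB97M-V/def2-TZVP. The blind forecast of 27.0 kcal/mol for the barrier in electronic energy above the reactant at its lowest located minimum at ωB97M-V/def2-TZVP//B3LYP-D3(BJ)/def2-SVP in the gas phase was 2.4 kcal/mol too low.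

Next, the geometry. Take the bond that breaks. Its length goes from C6-C3 at 1.53 Å at the reactant end of the path to C6-C3 at 1.88 Å at the transition state. The forecast of 2.05 Å for C6-C3 was 0.17 Å too long. Now take the bond that forms. The optimised structures give C6-C2 at 1.52 Å at the product end of the path, set against C6-C2 at 1.88 Å at the transition state. The forecast of 2.25 Å for C6-C2 was 0.37 Å too long. Put the two side by side, and C6-C2 at the transition state, 1.88 Å, and C6-C3, 1.88 Å, are about the same.

Turn now to the electrons. By bond order is meant the Wiberg bond order in the IAO basis, by charge the IAO charge, at B3LYP-D3(BJ)/def2-SVP. Look at the carbon that travels. The path opens with 0.52 e on C6 at the reactant end of the path, and then comes 0.51 e on C6 at the transition state.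

How far have the bonds come? The same saddle point shows a C6-C2 bond order of 0.43 and a C6-C3 bond order of 0.45. Around the ring, you find a C3-C7 bond order of 1.28 and a C1-C9 bond order of 1.34. Beside them stand a C2-C1 bond order of 1.31 and a C9-C7 bond order of 1.50. On the scale from reactant to product, C6-C2 has covered 45% of the way to its product bond order, and C6-C3 has covered 52% of the way to its product bond order. The two forming and breaking bonds have made 48% of their change in bond order on average. The blind forecast that the transition state would be early does not hold: this is a central transition state.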